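Start with what you can read off the drawing: `C[B:4](C)[C@H:6]1[CH:2]=[CH:5][CH:8]=[C:7]1Br>>C[B:4](C)[C@@H:2]1[CH:6]=[C:7](Br)[CH:8]=[CH:5]1`. The step drawn here, read from left to right, is a [1,5]-sigmatropic shift of a boryl group around a cyclopentadiene ring.

Which groups sit on the reacting atoms? On the left you have B4, a boron with three bonds as drawn: two to methyl groups and one to the ring. Its ring partner is C6, the one saturated carbon of the ring, and C6 also bears a hydrogen. What stands next to C6? On one side you find C7, which carries the bromine; on the other you find C2, which carries a hydrogen. The ring has five carbons. Going round from C6, you meet two double bonds, C2-C5 and C8-C7, joined by the single bond C5-C8. C5 and C8 each bear one hydrogen.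

Which bonds must change? B4-C6 breaks and B4-C2 forms, so the boron ends up on the ring neighbour of C6 that carries no bromine. In the ring, C6-C7 rises to a double bond and C5-C8 rises to a double bond. C2-C5 drops to a single bond and C8-C7 drops to a single bond. What about the other groups? The two methyl groups stay on B4, the bromine stays on C7, and every ring carbon keeps the hydrogen it had.

What is new in the product? C2 is now the saturated ring carbon, bearing the boron and its hydrogen, while C6 bears a hydrogen and belongs to the new double bond to C7.

Gas phase, electronic energies, barriers from the reactant at its lowest located minimum; the geometries come from B3LYP-D3(BJ)/def2-SVP. Between B3LYP-D3(BJ)/def2-SVP and ωB97M-V/def2-TZVP this step's barrier moves by -0.4 kcal/mol: from 4.7 kcal/mol to 4.3 kcal/mol. The class's own record, 46 steps computed alike: a median move of -1.2 kcal/mol, eight of ten from -2.3 kcal/mol to -0.5 kcal/mol: this step lies over the upper end of that span. A next step of this class computed alike: its barrier at B3LYP-D3(BJ)/def2-SVP plus the class's median, give or take 1.1 kcal/mol, is what to expect at ωB97M-V/def2-TZVP: it held in eight of ten or more of these steps. For this step too the sum came within the allowance: 3.5 kcal/mol, 0.8 kcal/mol from its barrier at ωB97M-V/def2-TZVP; the allowance is the longer of the span's two sides, so a step beyond the span's nearer end can still lie within the allowance; with nothing added the two barriers lie 0.4 kcal/mol apart; this step is itself among the 46 steps counted.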